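Start with what the drawing shows: `c1coc(-c2c[cH:5][cH:11][cH:3][c:6]2[O:2][CH2:4][CH:9]=[CH2:1])c1>>C1=C(c2ccco2)[C:6](=[O:2])[C@H:3]([CH2:1][CH:9]=[CH2:4])[CH:11]=[CH:5]1`. O2 joins the ring carbon C6 to the allyl chain C4, C9, C1. One ring neighbour of C6 carries the furyl group; the other neighbour, C3, carries hydrogen. What has to change? C3-C1 forms and O2-C4 breaks. C6-O2 rises to a double bond, C4-C9 rises to a double bond, C9-C1 drops to a single bond and C3-C6 drops to a single bond. The step drawn here, read from left to right, is a Claisen-type [3,3]-sigmatropic rearrangement of an allyl vinyl or allyl aryl ether, sulfide or amine. At the saddle point O2, C4, C9, C1, C3 and C6 stand in a six-membered ring, in boat form.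

What should such a climb cost? The forecaster reasoned that the aromatic sextet must be disrupted at the saddle point. It expected no polar push from the unsubstituted allyl chain. The forecaster thought the furyl group could do little for the bonds that change. The boat should add a penalty over a chair. And the overall balance? The new carbon-carbon bond and the carbonyl should count in favour. The forecaster judged that the loss of the sextet would outweigh them. Conjugation with the furyl group was thought to offset part of that cost. The product should then lie above the reactant.

Before any number can mean anything, its terms must be fixed: what follows is electronic energy at ωB97M-V/def2-TZVP on geometries from B3LYP-D3(BJ)/def2-SVP in the gas phase, with each barrier counted from the reactant at its lowest located minimum, wherever nothing else is named. How high is the saddle point, then? The calculation gives a 42.3 kcal/mol barrier in electronic energy above the reactant at its lowest located minimum at ωB97M-V/def2-TZVP//B3LYP-D3(BJ)/def2-SVP in the gas phase. The blind forecast of 37.0 kcal/mol for the barrier in electronic energy above the reactant at its lowest located minimum at ωB97M-V/def2-TZVP//B3LYP-D3(BJ)/def2-SVP in the gas phase lies 5.3 kcal/mol under the calculated value.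

But is a bare electronic energy the quantity to trust? Zero-point motion brings a 40.4 kcal/mol barrier in electronic energy with zero-point energy above the reactant at its lowest located minimum at ωB97M-V/def2-TZVP//B3LYP-D3(BJ)/def2-SVP in the gas phase. Enthalpy comes to a 40.2 kcal/mol barrier in enthalpy above the reactant at its lowest located minimum at ωB97M-V/def2-TZVP//B3LYP-D3(BJ)/def2-SVP in the gas phase. The free energy of activation is the difference in free energy between the transition state and the reactant. The harmonic treatment yields a 41.1 kcal/mol barrier in free energy (harmonic, 1 atm) above the reactant at its lowest located minimum at ωB97M-V/def2-TZVP//B3LYP-D3(BJ)/def2-SVP in the gas phase. What if the low modes are handled differently? The answer is a 40.9 kcal/mol barrier in free energy (low modes after Grimme, 1 atm) above the reactant at its lowest located minimum at ωB97M-V/def2-TZVP//B3LYP-D3(BJ)/def2-SVP in the gas phase. And the standard state? Under the other choice stand a 41.1 kcal/mol barrier in free energy (harmonic, 1 M) above the reactant at its lowest located minimum at ωB97M-V/def2-TZVP//B3LYP-D3(BJ)/def2-SVP in the gas phase and a 40.9 kcal/mol barrier in free energy (low modes after Grimme, 1 M) above the reactant at its lowest located minimum at ωB97M-V/def2-TZVP//B3LYP-D3(BJ)/def2-SVP in the gas phase.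

One question remains for the barrier: what does the method itself contribute, on unchanged geometries? Side by side, the barrier in electronic energy above the reactant at its lowest located minimum in the gas phase, always with the saddle point and the minima on both sides as optimised at B3LYP-D3(BJ)/def2-SVP, comes to 34.1 kcal/mol at B3LYP-D3(BJ)/def2-SVP, 41.7 kcal/mol at M06-2X/6-311+G(d,p), 43.5 kcal/mol at M06-2X/def2-TZVP, 40.0 kcal/mol at ωB97X-D/6-311+G(d,p) and 42.3 kcal/mol at ωB97M-V/def2-TZVP. Taken one at a time, set against B3LYP-D3(BJ)/def2-SVP, M06-2X/6-311+G(d,p)//B3LYP-D3(BJ)/def2-SVP raises the barrier, counted from the reactant at its lowest located minimum, by 7.6 kcal/mol; both barriers are in electronic energy in the gas phase. Next, set against B3LYP-D3(BJ)/def2-SVP, M06-2X/def2-TZVP//B3LYP-D3(BJ)/def2-SVP raises the barrier, counted from the reactant at its lowest located minimum, by 9.4 kcal/mol; both barriers are in electronic energy in the gas phase. Then, set against B3LYP-D3(BJ)/def2-SVP, ωB97X-D/6-311+G(d,p)//B3LYP-D3(BJ)/def2-SVP raises the barrier, counted from the reactant at its lowest located minimum, by 5.9 kcal/mol; both barriers are in electronic energy in the gas phase.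

Where does the step lead? The path shows a reaction energy of 8.8 kcal/mol in electronic energy between the minima at the two ends of the path at ωB97M-V/def2-TZVP//B3LYP-D3(BJ)/def2-SVP in the gas phase. The calculation also has a reaction energy of 9.4 kcal/mol in electronic energy between the minima at the two ends of the path at B3LYP-D3(BJ)/def2-SVP in the gas phase. The step carries a reaction energy of 7.7 kcal/mol in electronic energy between the reactant and the product, each at its lowest located minimum at ωB97M-V/def2-TZVP//B3LYP-D3(BJ)/def2-SVP in the gas phase. As to the balance of the two ends, the blind forecast of 4.0 kcal/mol for the reaction energy in electronic energy between the reactant and the product, each at its lowest located minimum at ωB97M-V/def2-TZVP//B3LYP-D3(BJ)/def2-SVP in the gas phase lies 3.7 kcal/mol under the calculated value.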